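As drawn, `C[Si:1](C)(C)[O:8]/[CH:2]=[CH:9]\[C:7](c1ncco1)=[O:4]>>C[Si:1](C)(C)[O:4]/[C:7](c1ncco1)=[CH:9]\[CH:2]=[O:8]` places a trimethylsilyl group on O8, which is bonded to C2; C2 carries a double bond to C9, C9 is bonded to C7, and C7 carries the carbonyl oxygen O4 and an oxazole ring. The two structures then require that the O4-Si1 bond forms and the O8-Si1 bond breaks. Along the chain between the two oxygens, C2-O8 rises to a double bond, C7-C9 rises to a double bond, O4-C7 drops to a single bond and C9-C2 drops to a single bond.

The step drawn here, read from left to right, is a 1,5-shift of a silyl group between the two oxygens of a silyl enol ether of a 1,3-dicarbonyl compound.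

The forecaster pictured a hypervalent silicon atom held between the two oxygens. It reasoned that the silicon-oxygen bond would be partly lost on the way up, and that the new bond forming would offset this cost. The forecaster thought that the pi system would do little more than relocate. The forecaster judged that trading a ketone carbonyl for an aldehyde carbonyl would cost a little. It expected the push-pull conjugation of the more substituted enol ether to compensate for that and a bit more.

From here on, what follows is electronic energy at ωB97M-V/def2-TZVP on geometries from B3LYP-D3(BJ)/def2-SVP in the gas phase wherever nothing else is named, with each barrier counted from the reactant at its lowest located minimum. The calculation places the transition state at a 12.2 kcal/mol barrier in electronic energy above the reactant at its lowest located minimum at ωB97M-V/def2-TZVP//B3LYP-D3(BJ)/def2-SVP in the gas phase. Concerning the height of that saddle point, the blind forecast of 23.0 kcal/mol for the barrier in electronic energy above the reactant at its lowest located minimum at ωB97M-V/def2-TZVP//B3LYP-D3(BJ)/def2-SVP in the gas phase lies 10.8 kcal/mol over the calculated value.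

Several numbers can be quoted for this one saddle point. Zero-point energy brings a 12.2 kcal/mol barrier in electronic energy with zero-point energy above the reactant at its lowest located minimum at ωB97M-V/def2-TZVP//B3LYP-D3(BJ)/def2-SVP in the gas phase. The enthalpy scale shows an 11.4 kcal/mol barrier in enthalpy above the reactant at its lowest located minimum at ωB97M-V/def2-TZVP//B3LYP-D3(BJ)/def2-SVP in the gas phase. The free energy of activation is the difference in Gibbs free energy between the transition state and the reactant, and it is the quantity that enters a rate expression. The harmonic treatment gives a 14.1 kcal/mol barrier in free energy (harmonic, 1 atm) above the reactant at its lowest located minimum at ωB97M-V/def2-TZVP//B3LYP-D3(BJ)/def2-SVP in the gas phase. Going from electronic energy to free energy (harmonic, 1 atm) at B3LYP-D3(BJ)/def2-SVP in the gas phase raises the barrier, counted from the reactant at its lowest located minimum, by 1.9 kcal/mol. The treatment of the low modes yields a 13.5 kcal/mol barrier in free energy (low modes after Grimme, 1 atm) above the reactant at its lowest located minimum at ωB97M-V/def2-TZVP//B3LYP-D3(BJ)/def2-SVP in the gas phase. Under the change of standard state, the harmonic treatment gives a 14.1 kcal/mol barrier in free energy (harmonic, 1 M) above the reactant at its lowest located minimum at ωB97M-V/def2-TZVP//B3LYP-D3(BJ)/def2-SVP in the gas phase. The low-mode treatment then gives a 13.5 kcal/mol barrier in free energy (low modes after Grimme, 1 M) above the reactant at its lowest located minimum at ωB97M-V/def2-TZVP//B3LYP-D3(BJ)/def2-SVP in the gas phase.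

As for the starting point of the count, the path itself offers a 12.2 kcal/mol barrier in electronic energy above the minimum at the reactant end of the path at ωB97M-V/def2-TZVP//B3LYP-D3(BJ)/def2-SVP in the gas phase.

There remains the question of where the step leads. The path closes with a reaction energy in electronic energy between the minima at the two ends of the path at ωB97M-V/def2-TZVP//B3LYP-D3(BJ)/def2-SVP in the gas phase that comes to 0.5 kcal/mol. The geometry method yields a reaction energy in electronic energy between the minima at the two ends of the path at B3LYP-D3(BJ)/def2-SVP in the gas phase that comes to 0.3 kcal/mol. The separate molecules show a reaction energy in electronic energy between the separate, relaxed molecules of the two sides at ωB97M-V/def2-TZVP//B3LYP-D3(BJ)/def2-SVP in the gas phase that comes to -0.3 kcal/mol. The blind forecast of -2.0 kcal/mol for the reaction energy in electronic energy between the separate, relaxed molecules of the two sides at ωB97M-V/def2-TZVP//B3LYP-D3(BJ)/def2-SVP in the gas phase lies 1.7 kcal/mol under the calculated value and counts as a hit.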